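`FC(F)(F)[CH:6]=[CH2:2].O=[N+]([O-])c1cccc([C:10](=[O:3])[O:8][OH:7])c1>>FC(F)(F)[C@H:6]1[CH2:2][O:7]1.O=[N+]([O-])c1cccc([C:10]([OH:3])=[O:8])c1`

`C[CH:6]=[CH2:2].O=[N+]([O-])c1cccc([C:10](=[O:3])[O:8][OH:7])c1>>C[C@H:6]1[CH2:2][O:7]1.O=[N+]([O-])c1cccc([C:10]([OH:3])=[O:8])c1`

One class holds both reactions shown: taken from left to right as drawn, either one is an epoxidation of an alkene by a peracid (the Prilezhaev reaction).

Both reactions start from the same peracid and end with the same nitrobenzoic acid, and the atom labels are the same in both. The left-hand side of the trifluoromethyl member holds that peracid and an alkene, with C2 double-bonded to C6 and the trifluoromethyl group on C6. Its right-hand side holds the acid and an epoxide. The left-hand side of the methyl member holds the peracid and an alkene with a methyl group on C6, and its right-hand side holds the acid and the matching epoxide. The epoxide is a three-membered ring.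

In the peracid, C10 carries O3 as its carbonyl oxygen and is bonded to O8, O8 is bonded to O7, and O7 carries H7. Three bonds are new on the right-hand side: C2-O7, C6-O7 and H7-O3. Two are gone: O7-H7 and O7-O8. C2-C6 drops to a single bond, C10-O3 drops to a single bond, and O8-C10 rises to a double bond.

The one group that is changed is the substituent on C6: trifluoromethyl in the trifluoromethyl member, methyl in the methyl member. On the left-hand side it sits on an alkene carbon and on the right-hand side on a ring carbon, and that carbon is C6 each time, an atom whose bonds change. C2 carries no such group.

The four reaction energies are electronic energies, computed at B3LYP-D3(BJ)/def2-SVP; the same structures, those optimised in the gas phase, are used in both media; lower means further towards the negative; at 1.0 kcal/mol or less apart, two reaction energies are too close to call; both reaction energies are defined alike: the difference between the separate, relaxed molecules of the two sides, with the left-hand side subtracted. Taken in the gas phase, the reaction energy is -48.3 kcal/mol in the trifluoromethyl member's case and -49.8 kcal/mol in the methyl member's: a difference of 1.5 kcal/mol, and the methyl member lies lower. The trifluoromethyl member's reaction energy in a conductor-like polarizable continuum model of acetonitrile amounts to -50.8 kcal/mol, the methyl member's to -52.7 kcal/mol: a difference of 1.9 kcal/mol, and the methyl member lies lower. The difference, the methyl member's reaction energy less the trifluoromethyl member's, is itself a reaction energy: that of a formal exchange, the methyl member's reaction run forwards and the trifluoromethyl member's run backwards. The trifluoromethyl member's reaction energy shifts by -2.5 kcal/mol between the gas phase and the conductor-like model of acetonitrile; the methyl member's shifts by -2.9 kcal/mol; that takes the difference from -1.5 kcal/mol to -1.9 kcal/mol: a change of 0.4 kcal/mol. From 412 reactions of this class 570 pairs were formed and counted: this change of medium shifts a reaction energy by 2.7 kcal/mol and the difference within a pair by 0.3 kcal/mol, median sizes; in eight pairs out of ten the difference changes by at most 0.8 kcal/mol; for the 314 pairs that can be ranked in the gas phase, the ranking in the conductor-like model of acetonitrile is the same in 288, reversed in none and too close to call in 26; that count includes this pair. If the pair is a new one of this class, no correction is applied: the difference in the gas phase is taken over in the conductor-like model of acetonitrile, and eight times out of ten that misses by 0.8 kcal/mol or less; of the 314 ranked pairs the ranking survives in 288; one reaction energy alone shifts by 2.7 kcal/mol in the median, at least double the 0.3 kcal/mol of a difference; whether the continuum model is right in itself, these counts do not say. Carried over unchanged, this pair's difference would be off by 0.4 kcal/mol, within the 0.8 kcal/mol allowed; in the gas phase as in the conductor-like model of acetonitrile, the lower reaction energy belongs to the methyl member.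

How often such an estimate holds was counted on some computed cases of the class; for further cases it may hold less often.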